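`C/[N+:3]([CH2-:2])=[CH:8]/[C:5](C)=O.O=[N+]([O-])[CH:9]=[CH2:7]`

Student: What happens to this ring-forming reaction when the nitro group on the alkene is swapped for a methoxy group?

Tutor: Begin with what stays the same. In both reactions one partner is `[CH2-:2]/[N+:3](C)=[CH:8]\[C:5](C)=O`, whose methylene carbon C2 is bonded to N3, while N3 is double-bonded to C8, and C8 carries an acetyl group through C5. The other partner is an alkene with C7 as its unsubstituted end and C9 as the carbon that bears a group. The nitro reaction, drawn with its labels, is `C/[N+:3]([CH2-:2])=[CH:8]/[C:5](C)=O.O=[N+]([O-])[CH:9]=[CH2:7]>>C[N:3]1[CH2:2][C@H:9]([N+](=O)[O-])[CH2:7][C@@H:8]1[C:5](C)=O`. Two bonds form in each reaction: C8-C7 and C2-C9.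

The one change is the group on C9: the nitro alkene `[CH2:7]=[CH:9][N+](=O)[O-]` in one member, the methoxy alkene `[CH2:7]=[CH:9]OC` in the other. C9 gains a bond in the reaction, and the varied group stands right on that atom. That leaves three questions open. How high is the barrier in each member? What happens to the new bond at C9? And does anything reach C8-C7, at the other end of the alkene?

A word on the energies: unless something else is named, barriers are counted from the separated molecules and given in electronic energy, in the gas phase, at ωB97M-V/def2-TZVP//B3LYP-D3(BJ)/def2-SVP. Each member's transition state is the exo one; the endo paths are not compared here. In the calculation, from the nitro member to the methoxy member the barrier in electronic energy above the separated molecules at ωB97M-V/def2-TZVP//B3LYP-D3(BJ)/def2-SVP in the gas phase goes up by 10.4 kcal/mol, from -0.5 kcal/mol to 9.9 kcal/mol.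

Now put the two transition states side by side, with one note on the measures: the bond orders are of Wiberg's kind, in the IAO basis and the charges are IAO charges, at B3LYP-D3(BJ)/def2-SVP. Take the bond on the carbon that carries the group. How far has C2-C9 come? The share of its change in bond order that C2-C9 has made at the transition state of the methoxy member, 44%, is larger than that at the transition state of the nitro member, 22%. And C8-C7, along with the charge at the methylene end of the partner? The two members are about the same in the share of its change in bond order that C8-C7 has made and the charge on C2, all at the transition state. Inside the methoxy member, C2-C9 is further along than C8-C7 at the transition state of the methoxy member. As for the place on the path, the transition state is early in both members.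

What charge sits on the two alkene carbons? At the carbon bearing the group, the charge on C9 at the transition state of the methoxy member, 0.05 e, is more positive than that at the transition state of the nitro member, -0.16 e. At the unsubstituted end, the charge on C7 at the transition state of the nitro member, -0.27 e, is more positive than that at the transition state of the methoxy member, -0.36 e.

Where does the step end? The reaction energy in electronic energy between the separate, relaxed molecules of the two sides at ωB97M-V/def2-TZVP//B3LYP-D3(BJ)/def2-SVP in the gas phase for the methoxy member, -53.9 kcal/mol, is higher than that for the nitro member, -60.9 kcal/mol.

Does the share of C2-C9 go along with the barrier in this pair?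

In this pair the lower barrier in electronic energy above the separated molecules at ωB97M-V/def2-TZVP//B3LYP-D3(BJ)/def2-SVP in the gas phase goes with the smaller share of its change in bond order that C2-C9 has made at the transition state.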